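In `C[Si](C)(C)O[C:4]1=[C:5](C#N)[C@@H:1]2O[C@H:9]1[CH:6]=[CH:3]2` one oxygen atom links the two bridgehead carbons, C1 and C9, and two two-carbon bridges run between the same bridgeheads. One bridge is made of C3, bonded to C1, and C6, bonded to C9; each of these carbons carries one hydrogen and no further group. The other bridge is made of C5, bonded to C1, and C4, bonded to C9. C5 bears the cyano group and C4 bears the trimethylsilyloxy group. Both bridges are drawn with a double bond.

Either bridge can depart, and each departure breaks two carbon-carbon bonds at the bridgeheads. The bridge that bears both groups departs in `C[Si](C)(C)O[C:4]1=[C:5](C#N)[C@@H:1]2O[C@H:9]1[CH:6]=[CH:3]2>>C[Si](C)(C)O[C:4]#[C:5]C#N.o1[cH:1][cH:3][cH:6][cH:9]1`. There C1-C5 and C9-C4 break, C4 and C5 leave as an alkyne with the silyloxy and cyano groups at its ends, and the oxygen stays with C1, C3, C6 and C9 in unsubstituted furan. The bare bridge departs in `C[Si](C)(C)O[C:4]1=[C:5](C#N)[C@@H:1]2O[C@H:9]1[CH:6]=[CH:3]2>>C[Si](C)(C)O[c:4]1[c:5](C#N)[cH:1]o[cH:9]1.[CH:3]#[CH:6]`. There C1-C3 and C9-C6 break, C3 and C6 leave as acetylene, and the oxygen stays with C1, C5, C4 and C9 in a furan ring whose neighbouring carbons C4 and C5 hold the two groups.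

The forecaster expected that the path to furan and the substituted alkyne would have the lower barrier. The forecaster reasoned that the silyloxy and cyano groups would stabilise the developing triple bond in that transition state. The forecaster argued that the alkyne would also be a well-stabilised conjugated product. The forecaster thought that acetylene would be a poorly stabilised fragment, departing from a plain bridge that has nothing to polarise it. The forecaster judged that the gain from forming the substituted furan would be partly offset, because the two groups would conjugate less well with the ring than with a triple bond. The forecaster guessed a definite size for the gap as well.

Unless something else is named, an energy here is an electronic energy at ωB97M-V/def2-TZVP on geometries from B3LYP-D3(BJ)/def2-SVP in the gas phase, and a barrier is counted from the reactant at its lowest located minimum. On the order of the two barriers: the blind forecast that the loss of more substituted bridge path would have the lower barrier holds: the barrier in electronic energy above the reactant at its lowest located minimum at ωB97M-V/def2-TZVP//B3LYP-D3(BJ)/def2-SVP in the gas phase on the loss of more substituted bridge path, 45.0 kcal/mol, is lower than that on the loss of less substituted bridge path, 46.4 kcal/mol. The blind forecast of 6.0 kcal/mol for the gap by which the loss of more substituted bridge path would lie below the other, both barriers taken in electronic energy above the reactant at its lowest located minimum at ωB97M-V/def2-TZVP//B3LYP-D3(BJ)/def2-SVP in the gas phase, came out 4.6 kcal/mol too large.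

The two saddle points can now be taken one at a time. For the departure of the substituted bridge, the optimised structure has lengths of 2.54 Å for C1-C5 and 1.91 Å for C9-C4 at the transition state of the loss of more substituted bridge path. The bond orders are of Wiberg's kind, in the IAO basis, at B3LYP-D3(BJ)/def2-SVP. At the transition state of the loss of more substituted bridge path, C9-C4 is less advanced than C1-C5. For the departure of the bare bridge, the optimised structure has lengths of 2.15 Å for C1-C3 and 2.23 Å for C9-C6 at the transition state of the loss of less substituted bridge path.

Setting the two paths beside each other, the loss of more substituted bridge path is favoured over the loss of less substituted bridge path, of the paths computed, and the barrier in electronic energy above the reactant at its lowest located minimum at ωB97M-V/def2-TZVP//B3LYP-D3(BJ)/def2-SVP in the gas phase of the loss of less substituted bridge path lies 1.4 kcal/mol above that of the loss of more substituted bridge path.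

What separates the two saddle points? A first question is how far the breaking bonds have travelled: the mean share of their change in bond order that the two breaking bonds have made at the transition state of the loss of more substituted bridge path, 63%, and that at the transition state of the loss of less substituted bridge path, 63%, are about the same. A second question is the balance between the two breaking bonds in each path: the synchronicity at the transition state of the loss of less substituted bridge path, 0.96, is larger than that at the transition state of the loss of more substituted bridge path, 0.77. As for the position along the path, the transition state is late in both paths. The separated products come next, and in the calculation the reaction energy in electronic energy between the separate, relaxed molecules of the two sides at ωB97M-V/def2-TZVP//B3LYP-D3(BJ)/def2-SVP in the gas phase on the loss of less substituted bridge path, 24.7 kcal/mol, is higher than that on the loss of more substituted bridge path, 23.0 kcal/mol. The level used for the geometries supplies its own pair of barriers: the barrier in electronic energy above the reactant at its lowest located minimum at B3LYP-D3(BJ)/def2-SVP in the gas phase on the loss of less substituted bridge path, 41.7 kcal/mol, is higher than that on the loss of more substituted bridge path, 37.0 kcal/mol.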